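The bonds to make and break stand in this reaction: `CC[C:5]1=[CH:1][CH2:6]S[CH2:9]1>>CC[c:5]1[cH:1][cH:6]s[cH:9]1.[H][H]`. H6-H9 forms. H6-C6 breaks, and C9-H9 breaks. As drawn, from left to right, this step is a loss of dihydrogen from a five-membered ring (a 1,4-elimination across the ring).

I read the reactant now. It has a five-membered ring of C5, C1, C6, sulfur and C9. The ethyl group stands on C5. C6 and C9 are the two ring carbons bonded to sulfur, and each gives up one hydrogen. H6 leaves C6 and H9 leaves C9, and those two atoms leave as one molecule of dihydrogen.

The ring has to change as well. C1-C5 is drawn double in the reactant and drops to a single bond. C6-C1 gains double-bond character. C5-C9 gains double-bond character. The ring keeps its five atoms, and the ethyl group stays on C5.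

I fix the geometries next. The saddle point and the minima on both sides were optimised at B3LYP-D3(BJ)/def2-SVP. Every other level is a single point on those geometries.

That leaves my questions. How high is the saddle point at the geometry's own level? What barrier does each other level give for this one saddle point? What reaction energy goes with each level? How far does each barrier stand from the geometry's own value? I take them in that order.

First the convention: unless something else is named, an energy here is an electronic energy at B3LYP-D3(BJ)/def2-SVP in the gas phase, and a barrier is counted from the reactant at its lowest located minimum. I start with a 60.9 kcal/mol barrier in electronic energy above the reactant at its lowest located minimum at B3LYP-D3(BJ)/def2-SVP in the gas phase.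

I go through the other levels one at a time, one functional after another and, within a functional, one basis set after another. The first single point yields a 66.4 kcal/mol barrier in electronic energy above the reactant at its lowest located minimum at M06-2X/6-311+G(d,p)//B3LYP-D3(BJ)/def2-SVP in the gas phase. The second yields a 65.2 kcal/mol barrier in electronic energy above the reactant at its lowest located minimum at M06-2X/def2-TZVP//B3LYP-D3(BJ)/def2-SVP in the gas phase. The third yields a 66.8 kcal/mol barrier in electronic energy above the reactant at its lowest located minimum at ωB97X-D/6-311+G(d,p)//B3LYP-D3(BJ)/def2-SVP in the gas phase.

Now the reaction energies, in the same order of levels. I begin with a reaction energy in electronic energy between the separate, relaxed molecules of the two sides at B3LYP-D3(BJ)/def2-SVP in the gas phase that comes to 16.4 kcal/mol. Then I note a reaction energy in electronic energy between the separate, relaxed molecules of the two sides at M06-2X/6-311+G(d,p)//B3LYP-D3(BJ)/def2-SVP in the gas phase that comes to 18.0 kcal/mol. Beside it I write a reaction energy in electronic energy between the separate, relaxed molecules of the two sides at M06-2X/def2-TZVP//B3LYP-D3(BJ)/def2-SVP in the gas phase that comes to 15.4 kcal/mol. I close this list with a reaction energy in electronic energy between the separate, relaxed molecules of the two sides at ωB97X-D/6-311+G(d,p)//B3LYP-D3(BJ)/def2-SVP in the gas phase that comes to 19.9 kcal/mol.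

Only now do I turn to the shifts of the barrier, level by level. For the first single point, set against B3LYP-D3(BJ)/def2-SVP, M06-2X/6-311+G(d,p)//B3LYP-D3(BJ)/def2-SVP raises the barrier, counted from the reactant at its lowest located minimum, by 5.4 kcal/mol, both in electronic energy in the gas phase. For the second, set against B3LYP-D3(BJ)/def2-SVP, M06-2X/def2-TZVP//B3LYP-D3(BJ)/def2-SVP raises the barrier, counted from the reactant at its lowest located minimum, by 4.3 kcal/mol, both in electronic energy in the gas phase. For the third, set against B3LYP-D3(BJ)/def2-SVP, ωB97X-D/6-311+G(d,p)//B3LYP-D3(BJ)/def2-SVP raises the barrier, counted from the reactant at its lowest located minimum, by 5.9 kcal/mol, both in electronic energy in the gas phase.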